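The question: for `c1(ccc(cc1)Oc1ccc(Cl)nc1)CNC(=O)c1[c:1]([Cl:2])c(C)nn1C.C[S-:3]>>c1c(Oc2ccc(Cl)nc2)ccc(CNC(c2[c:1](c(nn2C)C)[S:3]C)=O)c1.[Cl-:2]`, how large is the barrier, and how long are C1-S3 and C1-Cl2 at the transition state?

The forecaster saw only the structures, the bonds that change, the level, the medium and what was asked; it saw no number of the calculation. In the drawn substrate, C1 is a carbon of a five-membered ring with two adjacent nitrogens, and it bears Cl2. Its ring neighbours carry a methyl group and an amide carbonyl. C1-S3 forms and C1-Cl2 breaks. The step is an attack of an anion at a halogen-bearing aromatic carbon.

The forecaster judged C1 to be a poor site for adding an anion because it thought the ring electron-rich at that carbon. The forecaster thought that real activation should come only from the adjacent amide carbonyl, with some inductive pull from the ring nitrogens and the chlorine. It expected no stable addition intermediate. The forecaster pictured a single displacement with sulfur arriving as chloride leaves. The forecaster expected the charged sulfur to bind strongly to the amide hydrogen in the gas phase. It reasoned that this binding would weaken as charge spreads into the ring and toward the chlorine, and that this would raise the barrier. The forecaster thought that thiolate sulfur should be a soft nucleophile of only moderate strength. The forecaster reasoned from these points to a figure for the barrier. The forecaster expected C1-S3 to be partly formed at the saddle point. The forecaster expected C1-Cl2 to be stretched substantially because it thought the ring could not hold the charge, and it reasoned that chloride departure must accompany the attack.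

OrbMol v2 (a neural network potential) provided both energies and geometries. Numbers mean gas-phase free energy (298 K and 1 atm, low modes after Grimme), measured from the complex of both partners.

This step has a barrier of 30.0 kcal/mol. The blind forecast of 34.0 kcal/mol for the barrier proved 4.0 kcal/mol too high. The step as a whole carries a reaction energy of -34.1 kcal/mol, from one end of the path to the other, with the products still together as one complex. The barrier is counted from one arrangement and conformer of the partners, and a lower one may exist.

Now the two bonds. GFN2-xTB yielded both the charges and the Wiberg bond orders. The drawn ends of the step give C1-S3 at 1.75 Å at the path's end and a C1-Cl2 distance of 1.71 Å in the path's first minimum. For the sulfur, the optimised structure shows C1-S3 with a bond order of 0.47 at the transition state and a C1-S3 distance of 2.22 Å at the saddle. The forecast of 2.15 Å for C1-S3 proved 0.07 Å too short. On the chlorine side, the computation gives C1-Cl2 with a bond order of 0.81 and a C1-Cl2 distance of 1.88 Å at the transition state. The guess of 2.20 Å for C1-Cl2 ended up 0.32 Å too long. The potential imitates ωB97M-V with def2-TZVPD. To agree with DFT on like steps, the energy of the saddle point was lowered by three tenths of a kcal/mol.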